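`Br[C:9]#[N+:3][O-:4].CC(=O)C1=CC(=O)[CH:2]=[CH:1]C1=O`

Two bonds have to be made: C9-C2 forms and O4-C1 forms. Nothing is cut outright. Let me see what pays for them.

I start with the pieces. The small one is `Br[C:9]#[N+:3][O-:4]`. A bromine sits on C9, C9 is triply bonded to N3, and N3 carries O4. N3 has the formal plus, O4 the formal minus. The other one is `CC(=O)C1=CC(=O)[CH:2]=[CH:1]C1=O`. It is a six-membered ring with two ring carbonyl groups and an acetyl group. C1 and C2 are the two ring carbons that each hold a hydrogen and share a double bond.

Now the bookkeeping. C9-N3 drops to a double bond. C2-C1 drops to a single bond. The formal charges on N3 and O4 are gone in the product, `CC(=O)C1=CC(=O)[C@@H:2]2[C:9](Br)=[N:3][O:4][C@@H:1]2C1=O`. The atoms C9, N3, O4, C1 and C2 now close a new ring fused onto the old one.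

At the saddle point the reacting atoms form a ring of five atoms. The geometries of the saddle point and of the minima on both sides come from B3LYP-D3(BJ)/def2-SVP. Every other level is a single point on those geometries.

What is open? How high is the barrier at the level of the geometry? What do the other levels make of it? And what is the reaction energy?

I need a convention for the energies: barriers are counted from the separated molecules; unless something else is named they are given in electronic energy, in the gas phase, at B3LYP-D3(BJ)/def2-SVP.

For the climb the calculation finds a barrier in electronic energy above the separated molecules at B3LYP-D3(BJ)/def2-SVP in the gas phase that comes to 1.6 kcal/mol. The product side comes with a reaction energy of -40.1 kcal/mol in electronic energy between the separate, relaxed molecules of the two sides at B3LYP-D3(BJ)/def2-SVP in the gas phase.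

Next I change the basis set only. The single points yield a barrier in electronic energy above the separated molecules at B3LYP-D3(BJ)/def2-TZVP//B3LYP-D3(BJ)/def2-SVP in the gas phase that comes to 3.8 kcal/mol. Against the starting level, in electronic energy in the gas phase, the change from B3LYP-D3(BJ)/def2-SVP to B3LYP-D3(BJ)/def2-TZVP//B3LYP-D3(BJ)/def2-SVP raises the barrier, counted from the separated molecules, by 2.2 kcal/mol. Alongside it stands a reaction energy of -37.3 kcal/mol in electronic energy between the separate, relaxed molecules of the two sides at B3LYP-D3(BJ)/def2-TZVP//B3LYP-D3(BJ)/def2-SVP in the gas phase.

Then the third level. Here I get a barrier in electronic energy above the separated molecules at ωB97M-V/def2-TZVP//B3LYP-D3(BJ)/def2-SVP in the gas phase that comes to 6.2 kcal/mol. For the two sides it has a reaction energy of -48.6 kcal/mol in electronic energy between the separate, relaxed molecules of the two sides at ωB97M-V/def2-TZVP//B3LYP-D3(BJ)/def2-SVP in the gas phase. As for the shift, in electronic energy in the gas phase, the change from B3LYP-D3(BJ)/def2-SVP to ωB97M-V/def2-TZVP//B3LYP-D3(BJ)/def2-SVP raises the barrier, counted from the separated molecules, by 4.6 kcal/mol.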